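Let us put the step on the board: `c1(Cl)c(c(c(c2C(Oc3c(c(CCC)[c:2]c(c3Cl)OC[CH:8]=[CH2:1])Oc21)=O)CCC)Cl)O>>O=C1Oc2c(c(CCC)[c:2]3[CH2:1][CH:8]COc3c2Cl)Oc2c(c(c(Cl)c(CCC)c12)O)Cl`. We begin with the neighbours of the reacting atoms. C2 is a ring carbon with no hydrogen on it, and it carries the radical. One ring neighbour of C2 bears the allyloxy group and the other bears a propyl group. The ring carbon with the allyloxy group also has a chlorine-bearing carbon beside it. Within the allyl group, C1 is the terminal methylene carbon and C8 is the internal carbon, joined to the oxygen through one further methylene group.

What happens here is a closure of a six-membered ring by an aryl radical on an allyl group.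

Comparing the two sides of the arrow, we see that C1-C2 is the new bond and that C1-C8 turns into a single bond. No bond is drawn as broken. In the product the radical sits on C8, and C1 is a methylene group in the new ring.

So what do we want to know? How close are C1 and C2 at the saddle point? And how does C1-C8 there compare with the same bond on either side? The reactant has C1-C8 measuring 1.32 Å in the path's first minimum. The saddle point shows a C1-C2 separation of 2.33 Å at the saddle point and C1-C8 measuring 1.34 Å at the saddle. In the product we read C1-C2 measuring 1.52 Å in the path's last minimum alongside C1-C8 measuring 1.48 Å at the path's product end.

Now for the energies: the scale is gas-phase free energy (1 atm, 298 K, Grimme's treatment of low modes), from the minimum on the reactant side. Energies and coordinates come from the neural network potential OrbMol v2. How high is the climb to this saddle point? The step has a barrier of 6.8 kcal/mol. And where does it finish? The computation shows a reaction energy that comes to -36.8 kcal/mol from the first minimum to the last. The barrier rests on one initial conformer. The potential imitates ωB97M-V in def2-TZVPD.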